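`COC(=O)O[CH2:7][C:6](=O)[CH:4]=[N+:1]=[N-:2]`

A diazo group on C4 and a ketone carbonyl at C6 stand next to each other on the left of `COC(=O)O[CH2:7][C:6](=O)[CH:4]=[N+:1]=[N-:2]>>COC(=O)O[CH2:7][CH:4]=[C:6]=O.[N:1]#[N:2]`. The step drawn here, read from left to right, is a Wolff rearrangement.

What are the molecules on the two sides? The left side holds one molecule, `COC(=O)O[CH2:7][C:6](=O)[CH:4]=[N+:1]=[N-:2]`. It is a methyl carbonate whose other ester oxygen is joined to the methylene carbon C7, and C7 is joined to C6. C4 carries one hydrogen and is joined to N1, which bears the formal positive charge, while the end atom N2 bears the formal negative charge. The right side holds two molecules: the ketene `COC(=O)OCC=C=O` and dinitrogen `N#N`.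

Which bonds are new and which are gone? C7-C6 breaks and C7-C4 forms, so C7 passes from C6 to C4 with its carbonate oxygen still attached. C4-N1 breaks, and N1 and N2 leave as one molecule. C6-C4 rises to a double bond. N1-N2 is drawn double on the left and triple on the right.

What surrounds the reacting carbons on the right? C6 has two neighbours, C4 and its oxygen, with a double bond to each. C4 has three: C6, C7 and one hydrogen.

The two levels differ in how the energy is computed, not in the structures: the geometries are those of B3LYP-D3(BJ)/def2-SVP; each reaction energy is taken between the separate, relaxed molecules of the two sides; electronic energies in the gas phase are used throughout. At B3LYP/def2-SVP this step's reaction energy is -27.6 kcal/mol; at B3LYP-D3(BJ)/def2-SVP it is -25.0 kcal/mol; the shift is +2.6 kcal/mol. Within the class, over 110 counted steps, the median shift is +3.0 kcal/mol and eight of ten fall between +2.1 kcal/mol and +3.8 kcal/mol; among those counted, this step lies inside that span. For a further step in this class, add 3.0 kcal/mol to the value at B3LYP/def2-SVP, and the result estimates that step's reaction energy at B3LYP-D3(BJ)/def2-SVP, usually to within 0.9 kcal/mol (how far that span reaches from its median); that margin is on the change of level alone. Applied to this step, the rule turns -27.6 kcal/mol into -24.6 kcal/mol (plus 3.0 kcal/mol); the value computed at B3LYP-D3(BJ)/def2-SVP is -25.0 kcal/mol; the difference, 0.4 kcal/mol, is inside the margin.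

How often such an estimate holds was counted on some computed cases of the class; for further cases it may hold less often.

On the same geometries the more reliable ωB97M-V/def2-TZVP gives this step a reaction energy of -36.3 kcal/mol.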